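`CC(C)(C)[N:4]=[N+:1]=[N-:6].COC[CH:7]=[CH2:5]>>COC[C@H:7]1[N:6]=[N:1][N:4](C(C)(C)C)[CH2:5]1`

`N#Cc1ccc([N:4]=[N+:1]=[N-:6])cc1.COC[CH:7]=[CH2:5]>>COC[C@@H:7]1[N:6]=[N:1][N:4](c2ccc(C#N)cc2)[CH2:5]1`

One class holds both reactions shown: taken from left to right as drawn, either one is a 1,3-dipolar cycloaddition of an azide to an alkene.

One group separates the two reactions: where the tert-butyl member carries a tert-butyl group, the 4-cyanophenyl member carries a 4-cyanophenyl group. On the left-hand side of each reaction stand two molecules. One is the organic azide, a chain of three nitrogen atoms, N4, N1 and N6, with a formal positive charge on N1 and a formal negative charge on N6. The other is the alkene, the same molecule in both members: a terminal methylene carbon, C5, is doubly bonded to C7, and C7 carries a methoxymethyl group. On the right-hand side of each reaction stands one molecule, with a five-membered ring of N4, N1, N6, C7 and C5 and no formal charges. The right-hand side has two bonds that the left-hand side has not: N4-C5 forms and N6-C7 forms, and these close the ring. No bond between two of these atoms is gone; C5-C7 drops to a single bond, and N4-N1 drops to a single bond. The changed group sits directly on N4, an atom whose bonds change, on both sides: on the left-hand side at the end of the azide chain, on the right-hand side as the substituent on a ring nitrogen. In the tert-butyl member N4 is bonded to the quaternary carbon of the tert-butyl group. In the 4-cyanophenyl member N4 is bonded to a carbon of the benzene ring, and the cyano group stands para to that carbon, further off from the atoms whose bonds change.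

Only the level changes; the reaction energies stay electronic and in the gas phase; for both members the reaction energy is taken between the separate, relaxed molecules of the two sides, right-hand side less left-hand side; two reaction energies within 1.0 kcal/mol of each other are too close to call; otherwise the more negative one is named as the lower; structures are not part of the comparison: reactants and products are those optimised at B3LYP-D3(BJ)/def2-SVP for both levels.

At B3LYP-D3(BJ)/def2-SVP, -28.3 kcal/mol is computed as the reaction energy of the tert-butyl member, -32.4 kcal/mol as that of the 4-cyanophenyl member; the two differ by 4.1 kcal/mol, with the 4-cyanophenyl member the lower.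

For the reaction energy at ωB97M-V/def2-TZVP the calculation returns -30.0 kcal/mol for the tert-butyl member and -33.6 kcal/mol for the 4-cyanophenyl member; the 4-cyanophenyl member's reaction energy is the lower of the two, by 3.6 kcal/mol.

Subtracting the tert-butyl member's reaction energy from the 4-cyanophenyl member's gives the energy of a formal exchange: the 4-cyanophenyl member's reaction forwards, the tert-butyl member's backwards.

On going from B3LYP-D3(BJ)/def2-SVP to ωB97M-V/def2-TZVP the reaction energy of the tert-butyl member shifts by -1.7 kcal/mol, the one of the 4-cyanophenyl member by -1.2 kcal/mol; the difference was -4.1 kcal/mol and becomes -3.6 kcal/mol: a change of 0.5 kcal/mol.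

For this class the count runs over 490 pairs, which draw on 505 reactions: 0.4 kcal/mol is the median size of a difference's change, 2.9 kcal/mol that of a reaction energy's shift; in eight pairs out of ten the change is 0.9 kcal/mol or less; a lower member can be named at B3LYP-D3(BJ)/def2-SVP in 350 pairs: at ωB97M-V/def2-TZVP the same member is lower in 297, the other in 3, and the call is too close in 50; this pair is part of that count.

On a further pair from this class, the difference at B3LYP-D3(BJ)/def2-SVP serves as the estimate at ωB97M-V/def2-TZVP, to within 0.9 kcal/mol eight times out of ten; the lower member stays the lower in 297 of 350 pairs that can be ranked; one reaction energy alone shifts by 2.9 kcal/mol in the median, at least double the 0.4 kcal/mol of a difference; what is measured is the change of level, not the error of either level.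

This pair's own difference changes by 0.5 kcal/mol between the two settings, within the rule's 0.9 kcal/mol; the 4-cyanophenyl member stays the lower member, at B3LYP-D3(BJ)/def2-SVP and at ωB97M-V/def2-TZVP.

How often such an estimate holds was counted on some computed cases of the class; for further cases it may hold less often.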